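`CC[C:2](C)=[N+:5]=[N-:3].COC(=O)OC[C:6]#[CH:4]`

We start with the ring of five atoms in which the bonds change: C2, N5, N3, C4 and C6. Here on the board is the reaction as drawn: `CC[C:2](C)=[N+:5]=[N-:3].COC(=O)OC[C:6]#[CH:4]>>CC[C@@:2]1(C)[N:5]=[N:3][CH:4]=[C:6]1COC(=O)OC`. As drawn, from left to right, this step is a 1,3-dipolar cycloaddition of a diazo compound to an alkyne.

Let us read the left side atom by atom. In the diazo compound, C2 carries a methyl group and an ethyl group and is doubly bonded to N5, and N5 is doubly bonded to the terminal N3. N5 bears the positive formal charge, N3 the negative one. In the alkyne, C4 is the terminal carbon with its hydrogen, and C6 carries the methylene group that leads on to the methyl carbonate. The chain of C2, N5 and N3 gives three atoms to the ring, and the alkyne gives two. C2 and N3 are the ends of that chain, and each of them is joined to one alkyne carbon in the drawn ring. Two bonds form: C2-C6 and N3-C4. As drawn, C2-N5 drops to a single bond, and C6-C4 goes from a triple bond to a double bond. The drawn ring has two double bonds, one between the two nitrogens and one between C4 and C6, and C2 now holds four single bonds.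

Before we go along the path, we fix our terms. The level is B3LYP-D3(BJ)/def2-SVP in the gas phase, the energies are given in electronic energy and a barrier is counted from the complex of the two partners, unless something else is named. By bond order is meant the Wiberg bond order in the IAO basis, by charge the IAO charge. The path has a single stage.

Where on the path does the transition state lie? 33% of the stretch of the path in which the bonds change lies before the transition state. How far have the two forming bonds come at that place? At the transition state the two forming bonds stand, on average, at 25% of their change in bond order; under 40% counts as early and over 60% as late, so it is early; the per cent of the stretch measures something else, the place on the way. We look at C2-C6 and N3-C4 there: the point at 33% of the stretch of the path in which the bonds change has an electronic energy at B3LYP-D3(BJ)/def2-SVP in the gas phase of 13.1 kcal/mol above the complex of the two partners, with 2.33 Å for C2-C6 (bond order 0.26), 2.28 Å for N3-C4 (0.26).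

How high is the barrier? The path's own figure is a barrier of 13.1 kcal/mol above the complex of the two partners, in electronic energy at B3LYP-D3(BJ)/def2-SVP in the gas phase. Beside it stands a barrier of 14.6 kcal/mol above the complex of the two partners, in electronic energy at ωB97M-V/def2-TZVP//B3LYP-D3(BJ)/def2-SVP in the gas phase.

Now we look again at C2-C6 and N3-C4: the point at 97% of the stretch of the path in which the bonds change has an electronic energy at B3LYP-D3(BJ)/def2-SVP in the gas phase of 41.5 kcal/mol below the complex of the two partners, with 1.61 Å for C2-C6 (bond order 0.94), 1.55 Å for N3-C4 (1.01). At 97% of that stretch the path is not yet at its end: the energy there lies 12.0 kcal/mol above the minimum at the product end of the path. The step comes out with a -53.5 kcal/mol reaction energy between the minima at the two ends of the path, in electronic energy at B3LYP-D3(BJ)/def2-SVP in the gas phase.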